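In the reaction `[H]/N=[C:6](\C)[NH:4]N[CH:3]=[C:2](C)C>>[H]/N=[C:6](\C)[C:2](C)(C)[CH:3]1N[NH:4]1`, C6-C2 forms, N4-C3 forms and N4-C6 breaks. The bonds that change in this step: a carbon-carbon bond forms, a carbon-nitrogen bond forms, a carbon-nitrogen bond breaks and a carbon-carbon double bond becomes a single bond; the members of its class, steps that start from one molecule, drawn from two public data sets and recomputed here, share this pattern. Membership goes by the changing bonds and by which of them share an atom, not by what else the molecule bears; the largest member has 10 non-hydrogen atoms. The starting material is an open chain. C6 carries a methyl group, a doubly bonded nitrogen with its own hydrogen, and N4. N4 bears one hydrogen and is joined to a second, unlabelled nitrogen, which also bears one hydrogen and is joined to C3. C3 carries one hydrogen and a double bond to C2, and C2 ends the chain with two methyl groups. The two carbons that become joined, C6 and C2, have N4, the unlabelled nitrogen and C3 between them. The carbon with its methyl group and imine nitrogen goes from N4 to C2. C2-C3 drops to a single bond. New in the product is a three-membered ring of C3, N4 and the unlabelled nitrogen, with one hydrogen on each of the three, while C2 now bears two methyl groups, C3 and C6. At the saddle point the reacting atoms C2, C3, N4 and C6 form a ring of four atoms. Electronic energies in the gas phase, barriers from the minimum at the reactant end of the path; both levels on geometries from B3LYP-D3(BJ)/def2-SVP. This step's barrier is 83.9 kcal/mol at B3LYP/def2-SVP and 80.5 kcal/mol at B3LYP-D3(BJ)/def2-SVP: it moves by -3.4 kcal/mol. That move has a median of -0.7 kcal/mol in its class (182 steps computed alike) and runs from -1.8 kcal/mol to +0.2 kcal/mol in eight of ten: this step lies under the lower end of that span. Here the allowance outweighs the class's median move, -0.7 kcal/mol; for a next step of this class computed alike, add the class's median to its barrier at B3LYP/def2-SVP and allow 1.1 kcal/mol either way for the barrier at B3LYP-D3(BJ)/def2-SVP: of the steps counted, eight of ten or more bear that out. On this step itself the barrier at B3LYP/def2-SVP lies 3.4 kcal/mol from the one at B3LYP-D3(BJ)/def2-SVP; the median added brings it to 83.2 kcal/mol, 2.7 kcal/mol away: outside the allowance. This step belongs to the 182 steps counted.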